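`COC[C:1](/[CH:7]=[N:8]/C)=[CH:5]/[O:3][C:6](C)=O>>COC/[C:1](=[CH:7]/[N:8](C)[C:6](C)=O)[CH:5]=[O:3]`

`C/[N:8]=[CH:7]/[C:1]([N+](=O)[O-])=[CH:5]\[O:3][C:6](C)=O>>C[N:8](/[CH:7]=[C:1](/[N+](=O)[O-])[CH:5]=[O:3])[C:6](C)=O`

Read from left to right, both reactions drawn here are of one class: each is a 1,5-shift of an acyl group from oxygen to nitrogen.

The two structures differ at one position: C1 bears a methoxymethyl group in the methoxymethyl member and a nitro group in the nitro member. Each reactant is built on an open chain of five atoms: O3, C5, C1, C7 and N8. O3 carries an acetyl group, whose carbonyl carbon is C6, and is joined to C5, which stands in a double bond to C1. C1 is also bonded to C7, which stands in a double bond to N8, and N8 carries a methyl group. In both reactions N8-C6 forms and O3-C6 breaks, and the acetyl group passes from one end of the chain to the other. In the same step C1-C5 drops to a single bond, C7-C1 rises to a double bond, N8-C7 drops to a single bond and C5-O3 rises to a double bond. The changed group stands on the middle atom of the chain, two bonds from O3 and two from N8, and neither N8-C6 nor O3-C6 touches C1. Each product is an amide at N8, joined through C7 to C1, and C1 bears the aldehyde carbon C5 beside the varied group.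

For either member a barrier is the height above the reactant at its lowest located minimum; which barrier is the lower is said only for gaps over 1.0 kcal/mol; every barrier below is an electronic energy in the gas phase; the energies at both levels rest on the geometries optimised at B3LYP-D3(BJ)/def2-SVP.

At B3LYP-D3(BJ)/def2-SVP the calculation gives 12.3 kcal/mol for the methoxymethyl member and 5.0 kcal/mol for the nitro member: the nitro member has the lower barrier, by 7.3 kcal/mol.

The barriers at ωB97M-V/def2-TZVP are 14.0 kcal/mol for the methoxymethyl member and 7.9 kcal/mol for the nitro member: the two lie 6.1 kcal/mol apart, and the nitro member has the lower barrier.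

The barriers move by +1.7 kcal/mol for the methoxymethyl member and by +2.9 kcal/mol for the nitro member between B3LYP-D3(BJ)/def2-SVP and ωB97M-V/def2-TZVP; the nitro member's barrier less the methoxymethyl member's makes a gap of -7.3 kcal/mol before the change and of -6.1 kcal/mol after, a move of 1.2 kcal/mol.

Among 171 counted pairs that 150 reactions of the class form, barriers move by 2.8 kcal/mol in the median, gaps by 0.5 kcal/mol, each taken without its sign; in eight of ten pairs the gap moves by 1.2 kcal/mol at most; of the 104 pairs whose gap is called at B3LYP-D3(BJ)/def2-SVP, the order at ωB97M-V/def2-TZVP is the same in 94, the reverse in none and too close to call in 10; this pair is among those counted.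

Where a further pair of the class comes in, the gap at B3LYP-D3(BJ)/def2-SVP stands for the gap at ωB97M-V/def2-TZVP, give or take 1.2 kcal/mol in eight cases of ten; a barrier by itself moves by 2.8 kcal/mol in the median, at least twice as far as a gap (0.5 kcal/mol); these numbers leave aside how near either level comes to the truth.

This pair's own move of the gap, 1.2 kcal/mol, lies within the 1.2 kcal/mol that covers eight cases of ten; the order of the two holds, with the nitro member the lower at B3LYP-D3(BJ)/def2-SVP as at ωB97M-V/def2-TZVP.

How often such an estimate holds was counted on some computed cases of the class; for further cases it may hold less often.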